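The forecaster's first thought goes to the two partners on our board: `c1(=O)[nH]c(=O)n(cc1C[C:5]#[CH:6])C[C@]1(CO)[C@H](C1)CO.[N+:8](=[N-:4])=[N:7]Cc1ccc(cc1)F>>[n:8]1[n:7]([cH:6][c:5]([n:4]1)Cc1c(=O)[nH]c(n(c1)C[C@@]1(CO)C[C@@H]1CO)=O)Cc1ccc(cc1)F`. Read left to right, the step is a cycloaddition of an azide to a terminal alkyne that gives the 1,4-triazole. The forecaster saw the drawings, the changing bonds, the method and what was asked, and no number. Let us read the drawing slowly. C6 is the alkyne end and carries one hydrogen. C5 carries the methylene group that joins the alkyne to the ring. N7 carries the fluorobenzyl group, and N4 is the outer end of the azide. Two bonds form, C6-N7 and C5-N4.

The forecaster reasoned that neither partner was strongly activated. The forecaster argued that the methylene group insulated the alkyne from the ring. The forecaster judged that the para fluorine sat too far off to matter. The forecaster thought the barrier should be the familiar one for a plain alkyne and an alkyl azide. It reasoned that the cost of bending both partners would dominate that barrier, even for a strongly exothermic reaction.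

The forecaster then pictured two forming bonds of unequal length. It reasoned that N4 was the most exposed end of the azide, so its bond should be slightly more advanced. The forecaster thought that N7 would bend less readily because it carried the benzyl group. It expected the group on C5 to push back only modestly. The forecaster concluded that C6-N7 should be a little longer than C5-N4.

We turn now to the calculation, and we ask how high the climb is. The neural network potential OrbMol v2 yielded energies and coordinates. The potential imitates ωB97M-V/def2-TZVPD. A small network trained on related steps at the potential's target DFT level corrected geometries and energies alike. Numbers mean gas-phase electronic energy, counted from the isolated molecules. The two reactants face a 17.4 kcal/mol barrier. The blind forecast of 18.0 kcal/mol for the barrier proved 0.6 kcal/mol too high. One initial conformer stands behind the barrier.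

What about the two sides of the board? Between them we write a -76.4 kcal/mol reaction energy between the isolated, relaxed molecules of both sides. In the product, the new ring shows C6-N7 measuring 1.35 Å at the path's end and a C5-N4 distance of 1.36 Å at the product end.

Let us go to the picture in the middle of the board. GFN2-xTB yielded the Wiberg bond orders and the charges. The three bonds of the old alkyne and azide show a bond order of 2.57 for C6-C5 in the transition structure, a bond order of 1.46 for N7-N8 and a bond order of 2.09 for N8-N4. The two forming bonds show a bond order of 0.27 for C6-N7 and a bond order of 0.27 for C5-N4.

That leaves the distances, and we take them one at a time. The computed saddle point shows C6-N7 of length 2.11 Å. The forecast of 2.20 Å for C6-N7 came out 0.09 Å too long. At the other forming bond we read a C5-N4 distance of 2.15 Å in the transition state. The forecast of 2.15 Å for C5-N4 proved right to the printed digit.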